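`FC(F)(F)/[CH:7]=[CH:4]/[CH:2]=[CH2:5].COC(=O)C[CH:3]=[O:8]`

The ring of reacting atoms at the saddle point has six members, C3, C7, C4, C2, C5 and O8, and they come from this reaction: `FC(F)(F)/[CH:7]=[CH:4]/[CH:2]=[CH2:5].COC(=O)C[CH:3]=[O:8]>>COC(=O)C[C@H:3]1[C@H:7](C(F)(F)F)[CH:4]=[CH:2][CH2:5][O:8]1`. As drawn, from left to right, this step is a hetero-Diels-Alder reaction of a diene with a heterodienophile.

I make molecules for a living, so I read the drawing before any energy. On the left stands a four-carbon chain with two double bonds, with C7 carrying the trifluoromethyl group and C5 a bare methylene end. Its partner is a small aldehyde: C3 is doubly bonded to O8 and is joined to a methylene carrying the methyl ester group. The two molecules are tied at both ends of the chain: C7-C3 forms and C5-O8 forms. C3-O8 drops to a single bond, C7-C4 and C2-C5 each drop to a single bond, and C4-C2 rises to a double bond. The product is a six-membered ring holding one oxygen, with the trifluoromethyl group on C7 and the ester side chain on the neighbouring C3. The transition state is exo.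

The saddle point and the minima on both sides were optimised at B3LYP-D3(BJ)/def2-SVP, in gas phase; every other level here is a single point on those structures. What follows is electronic energy at B3LYP-D3(BJ)/def2-SVP in the gas phase, with each barrier counted from the separated molecules, wherever nothing else is named. How high is the barrier over the two separated molecules? What does a change of level do to that number for this one saddle point? And what becomes of the reaction energy?

Take the shifts first. One neighbour of the geometry's own level keeps the basis set and leaves the added term off its name. With B3LYP-D3(BJ)/def2-SVP as the reference, B3LYP/def2-SVP//B3LYP-D3(BJ)/def2-SVP gives a barrier, counted from the separated molecules, that is 9.8 kcal/mol higher, in electronic energy in the gas phase. Another keeps the whole method name and swaps the basis set. With B3LYP-D3(BJ)/def2-SVP as the reference, B3LYP-D3(BJ)/6-31G(d)//B3LYP-D3(BJ)/def2-SVP moves the barrier, counted from the separated molecules, by no more than 0.2 kcal/mol, in electronic energy in the gas phase: the two values count as about the same. A third keeps the basis set and the added term and changes the method itself. With B3LYP-D3(BJ)/def2-SVP as the reference, PBE0-D3(BJ)/def2-SVP//B3LYP-D3(BJ)/def2-SVP gives a barrier, counted from the separated molecules, that is 1.2 kcal/mol lower, in electronic energy in the gas phase. The remaining one changes both the method and the basis set. With B3LYP-D3(BJ)/def2-SVP as the reference, ωB97X-D/def2-TZVP//B3LYP-D3(BJ)/def2-SVP gives a barrier, counted from the separated molecules, that is 10.5 kcal/mol higher, in electronic energy in the gas phase.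

Now the barriers themselves, with the geometry's own level at the head and the others in the order just taken. One set of structures, the saddle point and the minima on both sides as optimised at B3LYP-D3(BJ)/def2-SVP, gives a barrier in electronic energy above the separated molecules in the gas phase of 15.3 kcal/mol at B3LYP-D3(BJ)/def2-SVP, 25.1 kcal/mol at B3LYP/def2-SVP, 15.1 kcal/mol at B3LYP-D3(BJ)/6-31G(d), 14.1 kcal/mol at PBE0-D3(BJ)/def2-SVP and 25.8 kcal/mol at ωB97X-D/def2-TZVP.

The reaction energies come in that same order. The calculation starts this list with a -30.0 kcal/mol reaction energy between the separate, relaxed molecules of the two sides, in electronic energy at B3LYP-D3(BJ)/def2-SVP in the gas phase. Next comes a -21.8 kcal/mol reaction energy between the separate, relaxed molecules of the two sides, in electronic energy at B3LYP/def2-SVP//B3LYP-D3(BJ)/def2-SVP in the gas phase. Then stands a -29.1 kcal/mol reaction energy between the separate, relaxed molecules of the two sides, in electronic energy at B3LYP-D3(BJ)/6-31G(d)//B3LYP-D3(BJ)/def2-SVP in the gas phase. After that comes a -38.2 kcal/mol reaction energy between the separate, relaxed molecules of the two sides, in electronic energy at PBE0-D3(BJ)/def2-SVP//B3LYP-D3(BJ)/def2-SVP in the gas phase. The list closes with a -26.4 kcal/mol reaction energy between the separate, relaxed molecules of the two sides, in electronic energy at ωB97X-D/def2-TZVP//B3LYP-D3(BJ)/def2-SVP in the gas phase.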